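Take this step and look for the bonds that have to be made and broken, atom by atom: `CC(C)(C)[C:3]1=[C:5](C(F)(F)F)[O:10][C:8](=[O:9])[C:7]1=[O:6]>>CC(C)(C)[C:3]([C:5](C(F)(F)F)=[O:10])=[C:7]=[O:6].[C-:8]#[O+:9]`. As drawn, from left to right, this step is a loss of carbon monoxide from a furan-2,3-dione to an alpha-oxoketene.

Which bonds have to break? You need two, O10-C8 and C8-C7. Which have to form between atoms that start out unbonded? None at all: every other change you can read off the drawing is a change of order along a bond that is already there.

Now put your finger on the ring of the reactant, `CC(C)(C)[C:3]1=[C:5](C(F)(F)F)[O:10][C:8](=[O:9])[C:7]1=[O:6]`. It has five atoms: C3, C5, O10, C8 and C7. C3 and C5 are joined by a double bond. C3 carries a tert-butyl group, and C5 carries a trifluoromethyl group. O10 links C5 to C8. C8 bears O9 by a double bond, and C7 bears O6 by a double bond. C8-C7 joins these two carbonyl carbons.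

What becomes of C8? With O10-C8 and C8-C7 broken, the ring opens, and C8 departs with O9 alone as carbon monoxide, `[C-:8]#[O+:9]`. C8-O9 rises to a triple bond.

And what is new in the open chain, `CC(C)(C)[C:3](=[C:7]=[O:6])[C:5](=[O:10])C(F)(F)F`? O10-C5 rises to a double bond, which makes C5 a ketone carbon bearing the trifluoromethyl group. C3-C5 drops to a single bond. C7-C3 rises to a double bond, which gives the ketene unit: C3, with its tert-butyl group, is double-bonded to C7, and C7 carries O6.

Electronic energies in the gas phase, barriers from the reactant at its lowest located minimum; both levels on geometries from B3LYP-D3(BJ)/def2-SVP. The barrier of this step: 34.4 kcal/mol at B3LYP-D3(BJ)/def2-SVP; 30.2 kcal/mol at B3LYP-D3(BJ)/def2-TZVP; the move, -4.2 kcal/mol. The class's own record, 219 steps computed alike: a median move of -3.4 kcal/mol, eight of ten from -4.3 kcal/mol to -2.9 kcal/mol: this step lies inside that span. What to allow for on a next step of this class computed alike: 0.9 kcal/mol around the barrier at B3LYP-D3(BJ)/def2-SVP with the class's median added, as in eight of ten or more of these steps. For this step the sum is 31.0 kcal/mol and the barrier at B3LYP-D3(BJ)/def2-TZVP 30.2 kcal/mol: 0.8 kcal/mol apart, within the allowance.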